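Which bonds have to be made and broken in `CC(=O)/[CH:1]=[CH:6]/[CH:7]=[CH2:3].FC(F)C[CH:4]=[O:8]>>CC(=O)[C@H:1]1[CH:6]=[CH:7][CH2:3][C@H:4](CC(F)F)[O:8]1`? Read the labels and you see two bonds form, C3-C4 and C1-O8. Does any bond vanish altogether? No: each pair of atoms joined on the left is still joined on the right. C4-O8 drops to a single bond, C3-C7 and C6-C1 each drop to a single bond, and C7-C6 rises to a double bond.

Now walk round the new ring. Start at C1, go through C6, C7 and C3 to C4, pass O8 and you are back at C1: six ring atoms in the product, with the acetyl group on C1 and the difluoroethyl group on C4. The step drawn here, read from left to right, is a hetero-Diels-Alder reaction of a diene with a heterodienophile.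

Where does the saddle point come from? The calculation optimises it, and the minima on both sides, at B3LYP-D3(BJ)/def2-SVP; every other level you meet today is a single point on those geometries. The saddle point is exo, with the acetyl carbonyl group s-cis to the reacting double bond beside it, and its reacting atoms form a ring of six atoms. Two questions are open for you now. How high is this barrier? And how far does its number differ from level to level?

Let us fix the convention: unless the sentence names something else, read every energy as electronic energy at B3LYP-D3(BJ)/def2-SVP in the gas phase and every barrier as measured from the separated molecules. Your starting number is a 17.9 kcal/mol barrier in electronic energy above the separated molecules at B3LYP-D3(BJ)/def2-SVP in the gas phase. What do the single points give you? The next one brings a 25.1 kcal/mol barrier in electronic energy above the separated molecules at M06-2X/def2-TZVP//B3LYP-D3(BJ)/def2-SVP in the gas phase. The one behind it brings a 24.9 kcal/mol barrier in electronic energy above the separated molecules at ωB97M-V/def2-TZVP//B3LYP-D3(BJ)/def2-SVP in the gas phase.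

Turn to the far end of the step. Where do the product and the reactants stand against each other? You begin with a -25.5 kcal/mol reaction energy in electronic energy between the separate, relaxed molecules of the two sides at B3LYP-D3(BJ)/def2-SVP in the gas phase. The next single point delivers a -26.4 kcal/mol reaction energy in electronic energy between the separate, relaxed molecules of the two sides at M06-2X/def2-TZVP//B3LYP-D3(BJ)/def2-SVP in the gas phase. The one behind it delivers a -26.4 kcal/mol reaction energy in electronic energy between the separate, relaxed molecules of the two sides at ωB97M-V/def2-TZVP//B3LYP-D3(BJ)/def2-SVP in the gas phase.

Back to the barrier, then, and put each single point beside the level of the geometries, in the same order. Going from B3LYP-D3(BJ)/def2-SVP to M06-2X/def2-TZVP//B3LYP-D3(BJ)/def2-SVP, in electronic energy in the gas phase, raises the barrier, counted from the separated molecules, by 7.2 kcal/mol. And for the remaining single point, going from B3LYP-D3(BJ)/def2-SVP to ωB97M-V/def2-TZVP//B3LYP-D3(BJ)/def2-SVP, in electronic energy in the gas phase, raises the barrier, counted from the separated molecules, by 7.0 kcal/mol.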